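`CC(C)C[C:10]([C:5](C)=[O:9])=[C:2]=[O:4].C[C:8]#[CH:1]`

An acetyl group and an isobutyl group sit on C10, the substituted end of the ketene unit, and a methyl group sits on C8 of the alkyne, whose other end, C1, carries a hydrogen: `CC(C)C[C:10]([C:5](C)=[O:9])=[C:2]=[O:4].C[C:8]#[CH:1]>>CC(C)C[c:10]1[c:5](C)[o:9][cH:1][c:8](C)[c:2]1=[O:4]`. As drawn, from left to right, this step is a [4+2] cycloaddition of an alpha-oxoketene with an alkyne to a 4H-pyran-4-one. In the oxoketene, C10 is double-bonded to C2, and C2 is double-bonded to O4, a cumulated chain with C2 at its centre. C10 is also singly bonded to C5, the carbonyl carbon of the acetyl group, whose oxygen is O9. The atoms O9, C5, C10 and C2 make up the four-atom unit, with O9 and C2 as its two ends. Propyne brings the two carbons of its triple bond, C1 and C8. Two bonds form: O9-C1 joins the acetyl oxygen to the hydrogen-bearing end of the alkyne, and C2-C8 joins the central ketene carbon to the methyl-bearing end. Within the chain, O9-C5 drops to a single bond, C5-C10 rises to a double bond, and C10-C2 drops to a single bond. C1-C8 drops from a triple bond to a double bond. The product, `C[c:5]1[o:9][cH:1][c:8](C)[c:2](=[O:4])[c:10]1CC(C)C`, has a new six-membered ring of O9, C5, C10, C2, C8 and C1, with O9 as the ring oxygen and O4 as the carbonyl oxygen on C2, across the ring from O9. C5 now bears the methyl group of the former acetyl group, C10 the isobutyl group, C8 its methyl group and C1 its hydrogen. Gas phase, electronic energies, barriers from the separated molecules; the geometries come from B3LYP-D3(BJ)/def2-SVP. From M06-2X/def2-TZVP to ωB97M-V/def2-TZVP this step's barrier goes from 28.3 kcal/mol to 26.7 kcal/mol: by -1.6 kcal/mol. Over 127 steps of the class, computed alike, that change has a median of -1.0 kcal/mol; its middle eight tenths run from -1.6 kcal/mol to -0.3 kcal/mol: this step lies at the lower edge of that span. The barrier at M06-2X/def2-TZVP with the class's median added came within 0.7 kcal/mol of the barrier at ωB97M-V/def2-TZVP in eight of ten or more of these steps: allow for as much on a next step of the class. For this step the sum is 27.3 kcal/mol and the barrier at ωB97M-V/def2-TZVP 26.7 kcal/mol: 0.6 kcal/mol apart, within the allowance; taken as it is, the barrier at M06-2X/def2-TZVP misses that at ωB97M-V/def2-TZVP by 1.6 kcal/mol; this step is one of the 127 steps counted.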